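`C/[N:3]=[CH:7]/[O:5][C:2](=O)C(F)F>>C[N:3]([CH:7]=[O:5])[C:2](=O)C(F)F`

`C/[N:3]=[CH:7]/[O:5][CH:2]=O>>C[N:3]([CH:7]=[O:5])[CH:2]=O`

The two reactions drawn here belong to one class: read from left to right, each is a Mumm rearrangement.

Both reactions share one reacting frame: a methyl group on N3, a double bond from N3 to C7, one hydrogen on C7, and a single bond from C7 through O5 to the carbonyl carbon C2. In the difluoromethyl member and the hydrogen member alike, N3-C2 forms and O5-C2 breaks. In the same step, C7-O5 rises to a double bond and C7-N3 drops to a single bond. The one group that is changed sits on C2 itself, the atom that gains the bond to N3 and loses the bond to O5: the difluoromethyl member carries a difluoromethyl group there, the hydrogen member a hydrogen. The products are imides, in which N3 bears the methyl group, the formyl unit of C7 and O5, and the acyl carbon C2 with its carbonyl oxygen.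

For either member a barrier is the height above the reactant at its lowest located minimum; one set of geometries, from B3LYP-D3(BJ)/def2-SVP, serves both kinds of energy, and the harmonic frequencies come from there too; two barriers that lie 1.0 kcal/mol or less apart count as too close to call; every barrier below is computed at B3LYP-D3(BJ)/def2-SVP in the gas phase; a free energy here means 298.15 K and an ideal gas at 1 atm for every molecule.

In electronic energy one finds a barrier of 14.9 kcal/mol for the difluoromethyl member and of 22.8 kcal/mol for the hydrogen member, a gap of 7.9 kcal/mol with the difluoromethyl member as the lower.

The difluoromethyl member comes to a barrier of 15.8 kcal/mol in free energy, the hydrogen member to one of 22.7 kcal/mol; the difluoromethyl member's is the lower by 6.9 kcal/mol.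

With the change of the kind of energy the difluoromethyl member's barrier moves by +0.9 kcal/mol and the hydrogen member's by -0.1 kcal/mol; with its sign, as the hydrogen member's barrier less the difluoromethyl member's, the gap reads +7.9 kcal/mol and then +6.9 kcal/mol: a move of 1.0 kcal/mol.

Taking the counted pairs of the class together, 141 pairs of 117 reactions, by size, the median move is 0.3 kcal/mol for a barrier and 0.3 kcal/mol for a gap, and eight gaps of ten move by 0.6 kcal/mol or less; 74 of the pairs have a gap that is called in electronic energy: in free energy the order is kept in 69 of these, turned round in none and too close to call in 5; this pair is among those counted.

Turning to a further pair of the class, the estimate of the gap in free energy is the gap in electronic energy, to within 0.6 kcal/mol in eight cases of ten; a barrier by itself moves by 0.3 kcal/mol in the median, no further than a gap (0.3 kcal/mol); these numbers leave aside how near the harmonic treatment comes to the truth.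

The gap of this pair moves by 1.0 kcal/mol, which lies beyond the 0.6 kcal/mol that covers eight cases of ten; the order of the two holds, with the difluoromethyl member the lower in electronic energy as in free energy.

How often such an estimate holds was counted on some computed cases of the class; for further cases it may hold less often.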